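Look at `C[C:6]#[N+:7][O-:2].CC(=O)O[C:5]1=[CH:1]CCC1>>CC(=O)O[C@@:5]12CCC[C@@H:1]1[C:6](C)=[N:7][O:2]2` and ask which bonds have to be made and which have to be broken. Two bonds have to be made: C6-C1 and O2-C5. Does anything have to come apart? Nothing breaks outright. The triple bond C6-N7 drops to a double bond, and the double bond C1-C5 drops to a single bond. The N7-O2 bond is drawn single on both sides. Every pair of atoms joined at the start stays joined at the end.

What are the two molecules? One is `C[C:6]#[N+:7][O-:2]`, a nitrile oxide: a methyl group sits on C6, C6 is triple-bonded to N7, and N7 carries O2, with a formal plus on N7 and a formal minus on O2. The other is `CC(=O)O[C:5]1=[CH:1]CCC1`, a five-membered carbon ring with one double bond, C1-C5. C5 carries the oxygen of the acetate group, C1 carries one hydrogen, and the remaining three ring atoms are methylene groups.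

How do the ends meet? The chain of C6, N7 and O2 offers two ends, C6 and O2, and the ring offers two alkene carbons, C1 and C5. The drawn product pairs C6 with C1 and O2 with C5, so the oxygen end lands on the carbon that already bears the acetate oxygen. C5 thus ends up with two oxygens, O2 and the acetate oxygen, beside C1 and a ring methylene group. C1 keeps its hydrogen and takes on C6.

What do you get? A new five-membered ring, made of C1, C5, O2, N7 and C6, fused to the carbon ring along C1-C5. The formal plus and minus are gone from the product, where N7 has a double bond to C6 and a single bond to O2.

And the transition state? C6-C1 and O2-C5 form in the same step, and at the saddle point the reacting atoms form a ring of five atoms.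

No structure was relaxed in a solvent: each number there rests on single points at the gas-phase geometries and is set against the gas phase; energies are electronic, at B3LYP-D3(BJ)/def2-SVP, the barrier counted from the complex of the two partners; 0.5 kcal/mol or less counts as about the same. For this step the calculation finds a barrier of 16.3 kcal/mol in the gas phase. In the conductor-like model acetonitrile lowers the barrier by 0.2 kcal/mol and toluene lowers it by 0.1 kcal/mol: both count as about the same as in the gas phase. In SMD acetonitrile leaves the barrier unchanged to the tenth of a kcal/mol and toluene raises it by 0.4 kcal/mol: both count as about the same as in the gas phase. Which of the two continuum models is used, the conductor-like one or SMD, moves the barrier by no more than 0.5 kcal/mol for either solvent. By charge is meant the IAO charge. As drawn, the labelled atoms are C6, N7 and O2 of the nitrile oxide and C5 and C1, the two alkene carbons of the ring; at them C6-C1 and O2-C5 form, C6-N7 drops to a double bond and C1-C5 drops to a single bond. Signs aside, the labelled atoms bear about as much charge at the transition state as at the reactant end of the path. Take 100 steps computed alike whose labelled atoms bear about as much charge, signs aside, at the transition state: acetonitrile in the conductor-like model lowers the barrier in 51 of them, leaves it about the same in 33 and raises it in 16; this step is among the 33 with about the same barrier; in SMD acetonitrile leaves this step's barrier about the same.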